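`CC[C@@H]1[C@@H](C(=O)OC)[C@:8]2(C)[N:6]=[CH:3][C@H:4]1[N:5]=[N:2]2>>CC[C@@H]1[C@@H](C(=O)OC)[C:8](C)=[N:6][CH:3]=[CH:4]1.[N:5]#[N:2]`

`COC(=O)[C@@H]1[C@@H]([N+](=O)[O-])[C@H:4]2[CH:3]=[N:6][C@:8]1(C)[N:2]=[N:5]2>>COC(=O)[C@@H]1[C@@H]([N+](=O)[O-])[CH:4]=[CH:3][N:6]=[C:8]1C.[N:5]#[N:2]`

Taken from left to right as drawn, each of the two reactions is a retro-Diels-Alder loss of dinitrogen from the bridged adduct of an azine and an alkene or allene.

The single change between the two structures is one group on one ring carbon: the ethyl member carries an ethyl group there, and the nitro member carries a nitro group. The left-hand side of each reaction is one bridged bicyclic molecule with C8 and C4 as its bridgeheads. Three bridges of two atoms join them: N2 and N5, then N6 and C3, then two saturated ring carbons. The right-hand side is two molecules. One is a six-membered ring built from C8, N6, C3, C4 and the two saturated carbons; the other is dinitrogen, made of N2 and N5.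

In both members, C8-N2 and N5-C4 are gone on the right-hand side, and no pair of atoms is newly joined. C8-N6 is a single bond on the left and a double bond on the right, and the same goes for C4-C3. C3-N6 is a double bond on the left and a single bond on the right. N2-N5 is a double bond on the left and a triple bond on the right.

The changed group sits on the saturated carbon joined directly to C4, next to an atom whose bonds change, and that holds on both sides of the arrow. One further ring carbon stands between the group's carbon and C8.

A difference of 1.0 kcal/mol or less is too close to call; above that, the lower reaction energy is the more negative or less positive one; the structures of reactants and products were optimised once, at B3LYP-D3(BJ)/def2-SVP, and both levels use them; the four reaction energies are electronic energies, computed for the gas phase; either member's reaction energy is a difference between the separate, relaxed molecules of the two sides: right-hand side less left-hand side.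

Taken at B3LYP-D3(BJ)/def2-SVP, the reaction energy is -31.7 kcal/mol in the ethyl member's case and -34.6 kcal/mol in the nitro member's; the difference comes to 2.9 kcal/mol, and the lower value belongs to the nitro member.

For the reaction energy at ωB97M-V/def2-TZVP the calculation returns -34.1 kcal/mol for the ethyl member and -36.9 kcal/mol for the nitro member: the nitro member is lower in reaction energy by 2.8 kcal/mol.

The nitro member's reaction energy less the ethyl member's equals the energy of an exchange on paper, in which the nitro member's reaction runs forwards and the ethyl member's backwards.

The shifts from B3LYP-D3(BJ)/def2-SVP to ωB97M-V/def2-TZVP are -2.4 kcal/mol (the ethyl member) and -2.3 kcal/mol (the nitro member); that takes the difference from -2.9 kcal/mol to -2.8 kcal/mol: a change of 0.1 kcal/mol.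

Within the class (416 counted pairs from 385 reactions), this change of level shifts a reaction energy by 3.1 kcal/mol and the difference within a pair by 0.2 kcal/mol, median sizes; in eight pairs out of ten the difference changes by at most 0.5 kcal/mol; a lower member can be named at B3LYP-D3(BJ)/def2-SVP in 191 pairs: at ωB97M-V/def2-TZVP the same member is lower in 168, the other in none, and the call is too close in 23; this pair is one of the pairs counted for the class.

Given a further pair from this class, no correction is applied: the difference at B3LYP-D3(BJ)/def2-SVP is taken over at ωB97M-V/def2-TZVP, and eight times out of ten that misses by 0.5 kcal/mol or less; of the 191 ranked pairs the ranking survives in 168; single reaction energies are shifted at least twice as much, 3.1 kcal/mol against 0.2 kcal/mol in the median; what is measured is the change of level, not the error of either level.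

Carried over unchanged, this pair's difference would be off by 0.1 kcal/mol, within the 0.5 kcal/mol allowed; the ranking is the same both times: the nitro member lies lower at B3LYP-D3(BJ)/def2-SVP and at ωB97M-V/def2-TZVP.

How often such an estimate holds was counted on some computed cases of the class; for further cases it may hold less often.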